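`C/[N:3]=[N+:2](\C)[N-:8]C(=O)C(F)(F)F.Br[C:5]#[CH:1]>>C[N:3]1[N:2](C)[N:8](C(=O)C(F)(F)F)[CH:1]=[C:5]1Br`

`C/[N:3]=[N+:2](\C)[N-:8]c1cc(F)cc(F)c1.Br[C:5]#[CH:1]>>C[N:3]1[N:2](C)[N:8](c2cc(F)cc(F)c2)[CH:1]=[C:5]1Br`

The two reactions shown share their class: either one, taken from left to right as drawn, is a 1,3-dipolar cycloaddition of an azimine to an alkyne.

The trifluoroacetyl member and the 3,5-difluorophenyl member share the same alkyne, bromoacetylene, and the same methylated end of a chain of three nitrogens. In the alkyne, bromine sits on C5 and hydrogen on C1. In the chain, N3 and N2 each carry a methyl group, N2 has a formal plus charge, and N8 has a formal minus charge. Each left-hand side is two separate molecules. Each right-hand side is one molecule, a five-membered ring of N3, N2, N8, C1 and C5 with no formal charges.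

Reading the drawings for both members, the right-hand side has two bonds that the left-hand side lacks: N3-C5 and N8-C1. N3-N2 drops to a single bond. C5-C1 is a triple bond on the left-hand side and a double bond on the right-hand side. No link between two atoms is gone.

One group is changed, and it stands on N8 on both sides of each reaction. N8 is an atom whose bonds change, as it gains the new bond to C1. The trifluoroacetyl member has its group joined to N8 through the carbonyl carbon, with the three fluorines on the neighbouring carbon. The 3,5-difluorophenyl member has its group joined to N8 through a ring carbon, with the two fluorines on the two meta carbons of that ring.

Structures are not part of the comparison: reactants and products are those of B3LYP-D3(BJ)/def2-SVP, and so are the harmonic frequencies; what is compared throughout is the reaction energy at B3LYP-D3(BJ)/def2-SVP in the gas phase; a difference of 1.0 kcal/mol or less is too close to call; above that, the lower reaction energy is the more negative or less positive one; for both members the reaction energy is taken between the separate, relaxed molecules of the two sides, right-hand side less left-hand side; each free energy is that of ideal gases at 1 atm and 298.15 K; where two molecules become one, the free motion of two is traded for vibration in one, and the entropy so lost puts the reaction energy in free energy above the electronic one.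

For the reaction energy in electronic energy the calculation returns -69.0 kcal/mol for the trifluoroacetyl member and -61.2 kcal/mol for the 3,5-difluorophenyl member, so that the trifluoroacetyl member lies 7.8 kcal/mol lower.

In free energy, -52.0 kcal/mol is computed as the reaction energy of the trifluoroacetyl member, -45.8 kcal/mol as that of the 3,5-difluorophenyl member; the difference comes to 6.2 kcal/mol, and the lower value belongs to the trifluoroacetyl member.

The 3,5-difluorophenyl member's reaction energy less the trifluoroacetyl member's equals the energy of an exchange on paper, in which the 3,5-difluorophenyl member's reaction runs forwards and the trifluoroacetyl member's backwards.

The shifts from electronic energy to free energy are +17.0 kcal/mol (the trifluoroacetyl member) and +15.4 kcal/mol (the 3,5-difluorophenyl member); the difference was +7.8 kcal/mol and becomes +6.2 kcal/mol: a change of 1.6 kcal/mol.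

Within the class (570 counted pairs from 377 reactions), a reaction energy shifts by 17.1 kcal/mol in the median, a difference by 0.7 kcal/mol (sizes only); eight in ten differences change by 1.3 kcal/mol at most; a lower member can be named in electronic energy in 447 pairs: in free energy the same member is lower in 418, the other in 1, and the call is too close in 28; that count includes this pair.

Given a further pair from this class, take the difference in free energy to be its value in electronic energy: within 1.3 kcal/mol of that value eight times out of ten; of the 447 ranked pairs the ranking survives in 418; single reaction energies are shifted at least twice as much, 17.1 kcal/mol against 0.7 kcal/mol in the median; the accuracy of the harmonic treatment is not what these counts test.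

The rule, applied to this pair, misses by 1.6 kcal/mol, outside the 1.3 kcal/mol allowed; in electronic energy as in free energy, the lower reaction energy belongs to the trifluoroacetyl member.

How often such an estimate holds was counted on some computed cases of the class; for further cases it may hold less often.

With the geometries unchanged, a better level, ωB97M-V/def2-TZVP, gives electronic reaction energies of -66.3 kcal/mol for the trifluoroacetyl member and -62.3 kcal/mol for the 3,5-difluorophenyl member.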